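In `C[N+:8](=[CH2:4])[CH-:1]/[CH:9]=[C:7](/Oc1ccccc1)[CH3:3]>>C[N:8]([CH3:4])/[CH:1]=[CH:9]\[C:7](Oc1ccccc1)=[CH2:3]`, one bond has to form, H3-C4, and one has to break, H3-C3. The step drawn here, read from left to right, is a [1,6] shift of hydrogen from a methyl group, cis to the dipole on the far carbon of the vinyl group, to the methylene end of a vinyl azomethine ylide, giving an N-methyl-1-aminodiene. The hydrogen does not travel alone in the drawing, and the chain between its two carbons has to be redrawn as well. C3 starts as a methyl carbon on C7, and C7 also carries the phenoxy oxygen. N8 bears a formal positive charge and C1 a formal negative one. On the product side, C3-C7 rises to a double bond, C9-C1 rises to a double bond, C7-C9 drops to a single bond and N8-C4 drops to a single bond. C4 ends as a second methyl group on N8.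

Does all this happen as one event, or does the system stop somewhere on the way? The path runs in one stage. Next, the geometry of the crossing needs a scale. The hydrogen starts with H3-C3 at 1.12 Å at the reactant end of the path. It ends with H3-C4 at 1.11 Å at the product end of the path. Between these, the saddle point has lengths of 1.54 Å for H3-C4 and 1.27 Å for H3-C3 at the transition state.

Lengths leave open how far each bond has come, and that question needs bond orders. For these numbers, the bond orders are of Wiberg's kind, in the IAO basis and the charges are IAO charges, at B3LYP-D3(BJ)/def2-SVP. Is either bond further along? At the transition state, H3-C3 and H3-C4 are about equally far along. In figures, H3-C4 has made 32% of its change in bond order at the transition state, and H3-C3 has made 33% of its change in bond order. Where between reactant and product does the saddle point lie? The saddle point is early, and on average the two forming and breaking bonds stand at 32% of their change in bond order at the transition state. What of the bonds in the chain and at nitrogen? The saddle point has N8-C4 with a bond order of 1.20, beside C7-C9 with a bond order of 1.43. Next to these stand C3-C7 with a bond order of 1.24 and C9-C1 with a bond order of 1.38.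

Does the hydrogen change its charge on the way to the saddle point? The calculation places a charge of 0.14 e on H3 at the reactant end of the path, and a charge of 0.14 e on H3 at the transition state.

How high is the crossing, and how far does the answer depend on the functional? The setting, unless another is named: free energy (low modes after Grimme, 1 atm), ωB97M-V/def2-TZVP//B3LYP-D3(BJ)/def2-SVP, the gas phase, with a barrier measured from the minimum at the reactant end of the path. In the calculation, keeping the structures of the saddle point and of the minima on both sides as B3LYP-D3(BJ)/def2-SVP gave them, the barrier in free energy (low modes after Grimme, 1 atm) above the minimum at the reactant end of the path in the gas phase is 2.1 kcal/mol at B3LYP-D3(BJ)/def2-SVP, 2.7 kcal/mol at B3LYP/6-31G(d), 0.8 kcal/mol at PBE0-D3(BJ)/def2-SVP, 2.5 kcal/mol at PBE0-D3(BJ)/def2-TZVP and 5.0 kcal/mol at ωB97M-V/def2-TZVP. Does a surrounding continuum move this height? The barrier, counted from the minimum at the reactant end of the path, moves by 0.1 kcal/mol on the way from the gas phase into the SMD (solvation model based on density) continuum model of acetonitrile, at B3LYP-D3(BJ)/def2-SVP, in electronic energy: the two values count as about the same. Where does the step end? The calculation arrives at a reaction energy of -25.7 kcal/mol in free energy (low modes after Grimme, 1 atm) between the minima at the two ends of the path at ωB97M-V/def2-TZVP//B3LYP-D3(BJ)/def2-SVP in the gas phase.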